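What the forecaster had in front of it were the drawn structures, the bonds that change, the level, the medium and the question asked; a single number of the calculation it did not have. Let us stand where it stood, with this on the board: `O=C1CC[N+:7](=[CH2:4])[N-:3]1.C[C:8](C=O)=[CH2:9]>>C[C@:8]1(C=O)[N:3]2C(=O)CC[N:7]2[CH2:4][CH2:9]1`. The step drawn here, read from left to right, is a 1,3-dipolar cycloaddition of an azomethine imine to an alkene. Partner A is `[CH2:4]=[N+:7]1CCC(=O)[N-:3]1`, which bears N3, C4 and N7, and partner B is `[CH2:9]=[C:8](C)C=O`, which bears C8 and C9.

We read off what the drawing gives us. Partner A carries a five-membered ring with a carbonyl group in it. N7 bears the formal positive charge and a double bond to the methylene carbon C4, and N3 next to it bears the formal negative charge. In partner B, C8 carries a methyl group and a formyl group, and C9 is the terminal carbon of the double bond. Two bonds form, C4-C9 and N3-C8, while C4-N7 drops to a single bond and C9-C8 drops to a single bond.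

The forecaster reasoned that the negatively charged N3 would be the nucleophilic terminus and that C4 would be the electrophilic one. It reasoned that C9 would be the exposed electrophilic site of partner B, and it judged C8 to be less electrophilic. The forecaster expected C4-C9 to be the bond that had come further at the transition state. It reasoned that N3-C8 should stay longer, since C8 would have to pyramidalize while carrying both of its groups. The forecaster concluded that the transition state would be early, with both forming bonds expected to stay distant from their final lengths. For the barrier the forecaster assumed an activated dipole and expected some penalty from the quaternary centre forming at C8.

Now we open the calculation. It locates the exo transition state, in which the formyl group lies s-cis to the reacting C9-C8 double bond, with a single imaginary frequency of 378i cm-1. The path runs in one stage. We start with the carbon end, where the optimised structure has C4-C9 at 2.06 Å at the transition state. The forecast of 2.20 Å for C4-C9 proved 0.14 Å too long, which counts as a hit. At the nitrogen end we read N3-C8 at 2.47 Å. The forecast of 2.55 Å for N3-C8 proved 0.08 Å too long, which counts as a hit. For scale, we write beside these C4-C9 at 1.54 Å at the product end of the path and N3-C8 at 1.46 Å.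

How far has each bond come in terms of electrons? Here bond orders are Wiberg bond orders in the IAO basis and charges are IAO charges, at B3LYP-D3(BJ)/def2-SVP. For the two old double bonds we read a bond order of 1.34 for C4-N7 at the transition state and a bond order of 1.46 for C9-C8. Turning to the new bonds, C4-C9 stands at 45% of its change in bond order, and N3-C8 stands at 20% of its change in bond order. The two forming bonds have made 32% of their change in bond order on average. Concerning the place of the saddle point on the path, the blind forecast that the transition state would be early holds: this is an early transition state.

We can set the two new bonds side by side. At the transition state, C4-C9 is further along than N3-C8, because the bond order of C4-C9 at the transition state, 0.46, is larger than that of N3-C8, 0.19. We also note a synchronicity of 0.61 at the transition state. What does the motion across the saddle point look like? Of the stretching of the two forming bonds in the imaginary mode, C4-C9 makes up 89%. And how much charge has crossed between the partners? Partner A has given up 0.04 e of charge at the transition state, and partner B has taken up 0.04 e of charge at the transition state.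

Then the energies. The level is ωB97M-V/def2-TZVP//B3LYP-D3(BJ)/def2-SVP in the gas phase, the energies are given in electronic energy and a barrier is counted from the separated molecules, unless something else is named. What does it cost to bend each partner into its shape at the saddle point? The electronic distortion energy of partner A at B3LYP-D3(BJ)/def2-SVP in the gas phase, 11.8 kcal/mol, and that of partner B, 11.8 kcal/mol, are about the same. Bringing the distorted partners into contact gives an electronic interaction energy of -22.9 kcal/mol between the two distorted partners at the transition state at B3LYP-D3(BJ)/def2-SVP in the gas phase. Across the whole step the calculation has a reaction energy that comes to -42.0 kcal/mol between the separate, relaxed molecules of the two sides, in electronic energy at ωB97M-V/def2-TZVP//B3LYP-D3(BJ)/def2-SVP in the gas phase. How high is the pass between the two ends? One set of structures, the saddle point and the minima on both sides as optimised at B3LYP-D3(BJ)/def2-SVP, gives a barrier in electronic energy above the separated molecules in the gas phase of 4.1 kcal/mol at PBE0-D3(BJ)/def2-TZVP, 5.6 kcal/mol at ωB97X-D/6-311+G(d,p) and 7.2 kcal/mol at ωB97M-V/def2-TZVP. The blind forecast of 15.0 kcal/mol for the barrier in electronic energy above the separated molecules at ωB97M-V/def2-TZVP//B3LYP-D3(BJ)/def2-SVP in the gas phase proved 7.8 kcal/mol too high.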